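Which way round can the ring close when this diazo ester meets this alkyne, and how high is the barrier each way?

Let us begin with what the drawings show. The first molecule is `COC(=O)[C:3](C)=[N+:4]=[N-:7]`. Its carbon C3 carries a methyl group and an ester group, and it is double-bonded to N4, which in turn is double-bonded to the end nitrogen N7. N4 bears a formal positive charge and N7 a formal negative one. The second molecule is `FC[C:1]#[CH:2]`. Its triple bond joins C1 and C2. C1 carries the fluoromethyl group, and C2 carries a hydrogen.

Each molecule offers two reacting ends: C3 and N7 on one side, C1 and C2 on the other. Two pairings are possible, and each closes a ring of five atoms. The path names say where C1, the alkyne carbon with the substituent, ends up: bonded to the diazo carbon C3, or bonded to the nitrogen N7.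

The substituted carbon at carbon path is drawn as `COC(=O)[C:3](C)=[N+:4]=[N-:7].FC[C:1]#[CH:2]>>COC(=O)[C@@:3]1(C)[N:4]=[N:7][CH:2]=[C:1]1CF`. Here C3-C1 forms and N7-C2 forms, and the product is `COC(=O)[C@@:3]1(C)[N:4]=[N:7][CH:2]=[C:1]1CF`, with the fluoromethyl group on the ring carbon next to C3. The substituted carbon at nitrogen path is drawn as `COC(=O)[C:3](C)=[N+:4]=[N-:7].FC[C:1]#[CH:2]>>COC(=O)[C@:3]1(C)[N:4]=[N:7][C:1](CF)=[CH:2]1`. Here C3-C2 forms and N7-C1 forms, and the product is `COC(=O)[C@@:3]1(C)[CH:2]=[C:1](CF)[N:7]=[N:4]1`, with the fluoromethyl group on the ring carbon next to N7. On both paths C3-N4 drops to a single bond and C1-C2 drops to a double bond.

What might one expect from these structures alone? The forecaster reasoned that C3 would be the nucleophilic end of the dipole. It thought that a C3 bearing two groups would reach C2 more readily than C1. The forecaster reasoned too that the fluoromethyl group would leave C2 slightly short of electrons. A nucleophilic C3 should then prefer C2. The forecaster expected that the substituted carbon at nitrogen path would have the lower barrier. It judged that the gap would come mainly from that readier approach.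

For the energies, unless something else is named, barriers are counted from the separated molecules and given in electronic energy, in the gas phase, at ωB97M-V/def2-TZVP//B3LYP-D3(BJ)/def2-SVP. The blind forecast that the substituted carbon at nitrogen path would have the lower barrier holds: the barrier in electronic energy above the separated molecules at ωB97M-V/def2-TZVP//B3LYP-D3(BJ)/def2-SVP in the gas phase on the substituted carbon at nitrogen path, 14.3 kcal/mol, is lower than that on the substituted carbon at carbon path, 16.1 kcal/mol. Concerning the margin, the blind forecast of 2.5 kcal/mol for the gap by which the substituted carbon at nitrogen path would lie below the other, both barriers taken in electronic energy above the separated molecules at ωB97M-V/def2-TZVP//B3LYP-D3(BJ)/def2-SVP in the gas phase, came out 0.7 kcal/mol too large, which counts as a hit. In the calculation, the substituted carbon at nitrogen path is favoured over the substituted carbon at carbon path, of the paths computed: the barrier in electronic energy above the separated molecules at ωB97M-V/def2-TZVP//B3LYP-D3(BJ)/def2-SVP in the gas phase of the substituted carbon at nitrogen path lies 1.8 kcal/mol below that of the substituted carbon at carbon path.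

What do the two transition states look like? Charges are IAO charges and bond orders are Wiberg bond orders in the IAO basis, at B3LYP-D3(BJ)/def2-SVP. The transition state is early in both paths, and the two paths are about the same in the mean share of their change in bond order that the two forming bonds have made and the charge on C3, all at the transition state.

The next question is how evenly the two forming bonds advance on each path. The synchronicity at the transition state of the substituted carbon at nitrogen path, 0.85, is smaller than that at the transition state of the substituted carbon at carbon path, 0.98. N7-C2 and C3-C1 are about equally far along at the transition state of the substituted carbon at carbon path.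

Now the charges, beginning at the end nitrogen. The charge on N7 at the transition state of the substituted carbon at nitrogen path, -0.08 e, is more negative than that at the transition state of the substituted carbon at carbon path, -0.05 e. The alkyne carbons come next: the calculation shows C2 with a charge of -0.22 e at the transition state of the substituted carbon at carbon path and C1 with a charge of -0.08 e. On the other path the optimised structure has C2 with a charge of -0.23 e at the transition state of the substituted carbon at nitrogen path and C1 with a charge of -0.07 e.

Then the products. The reaction energy in electronic energy between the separate, relaxed molecules of the two sides at ωB97M-V/def2-TZVP//B3LYP-D3(BJ)/def2-SVP in the gas phase on the substituted carbon at carbon path, -50.8 kcal/mol, and that on the substituted carbon at nitrogen path, -51.2 kcal/mol, are about the same.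

One further pair of barriers rounds off the answer. The calculation has an 11.9 kcal/mol barrier in electronic energy above the separated molecules at B3LYP-D3(BJ)/def2-SVP in the gas phase on the substituted carbon at carbon path. Beside it stands a 10.9 kcal/mol barrier in electronic energy above the separated molecules at B3LYP-D3(BJ)/def2-SVP in the gas phase on the substituted carbon at nitrogen path.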